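Start with the drawing, since everything else has to answer to it: `COCCNc1c(C#N)cnc(N(C[CH:4]=[CH2:8])C(=O)N2CCCc3cc(-n4cnc(C)c4)c(C=O)nc32)[c:1]1>>COCCNc1c(C#N)cnc2[c:1]1[CH2:8][CH:4]CN2C(=O)N1CCCc2cc(-n3cnc(C)c3)c(C=O)nc21`. C1 carries the unpaired electron on the pyridine ring. Its ring neighbours are the carbon bearing the urea nitrogen and the carbon bearing the methoxyethylamino group. C8 is the terminal methylene of the allyl group on that urea nitrogen, and C4 is the inner alkene carbon. What must change? C8-C1 forms, C8-C4 falls to a single bond, and in the product the unpaired electron stands on C4. Read left to right, the step is a six-membered ring closure by an aryl radical on an allyl group.

What could be argued from the structures alone? The forecaster reasoned that such a radical would be very reactive and that attack at a terminal methylene would be easy. It reasoned that trading an alkene double bond for a strong new carbon-carbon bond should give an early transition state with a long forming bond. The forecaster argued that the short tether should make the approach awkward and that the urea group would have to twist. Freezing the allyl chain should add an entropic penalty in free energy.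

What has to be known next is the distance between C8 and C1 at the saddle point. The computed structure has C8-C1 of length 2.29 Å at the transition state, alongside C8-C4 measuring 1.35 Å at the transition state. The forecast of 2.27 Å for C8-C1 ended up 0.02 Å too short. The alkene bond needs a reference: the reactant has C8-C4 measuring 1.32 Å at the reactant end of the path. The product, for its part, has C8-C1 at 1.51 Å at the path's product end and C8-C4 measuring 1.49 Å at the end of the path.

One note before any energy: gas-phase free energy (low modes treated after Grimme, at 298 K and 1 atm) is meant, measured from the reactant-side minimum. Energies and coordinates were taken from a neural network potential, OrbMol v2. How high is the climb? The calculation arrives at a barrier that comes to 6.2 kcal/mol. The blind guess of 10.0 kcal/mol for the barrier lay 3.8 kcal/mol too high. And where does the step come out? It closes with a -34.8 kcal/mol reaction energy between the path's two minima. The barrier belongs to one initial conformer. The potential stands in for ωB97M-V with def2-TZVPD.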